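`COC(OC)[N+:6](=[CH2:4])[B-:1](F)(F)[CH2:5]/[CH:2]=[CH:9]/C`

As drawn, the two reactions differ at one position, the group on N6. The dimethoxymethyl member runs as `COC(OC)[N+:6](=[CH2:4])[B-:1](F)(F)[CH2:5]/[CH:2]=[CH:9]/C>>COC(OC)[N:6]([CH2:4][C@@H:9](C)[CH:2]=[CH2:5])[B:1](F)F`, and the isopropyl member starts from `[CH2:4]=[N+:6](C(C)C)[B-:1](F)(F)[CH2:5]/[CH:2]=[CH:9]/C`. In both reactants N6 is doubly bonded to the methylene carbon C4 and singly bonded to B1, a boron that bears two fluorines and a four-carbon chain attached through C5. That chain has its double bond between C2 and C9, and a methyl group on C9. Across the reaction C9-C4 forms and C5-B1 breaks; C2-C5 rises to a double bond, C9-C2 drops to a single bond, and N6-C4 drops to a single bond. The reacting atoms C4, N6, B1, C5, C2 and C9 form a ring of six atoms at the transition state. The varied group stands on N6, a member of that ring, directly next to C4, which gains a bond, and directly next to B1, which loses one. The group's own atoms lie outside the ring.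

What does replacing the isopropyl group by the dimethoxymethyl group do to the barrier? What changes at the transition state, at C4 and along the two bonds that form and break? And where does each step end?

The setting, unless another is named: electronic energy, ωB97M-V/def2-TZVP//B3LYP-D3(BJ)/def2-SVP, the gas phase, with a barrier measured from the reactant at its lowest located minimum. In the calculation, from the isopropyl member to the dimethoxymethyl member the barrier in electronic energy above the reactant at its lowest located minimum at ωB97M-V/def2-TZVP//B3LYP-D3(BJ)/def2-SVP in the gas phase goes down by 5.6 kcal/mol, from 10.6 kcal/mol to 5.0 kcal/mol. For comparison, the barrier in electronic energy above the reactant at its lowest located minimum at B3LYP-D3(BJ)/def2-SVP in the gas phase for the isopropyl member, 7.5 kcal/mol, is higher than that for the dimethoxymethyl member, 2.2 kcal/mol.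

Now the transition state of each member. Bond orders are Wiberg bond orders in the IAO basis and charges are IAO charges, at B3LYP-D3(BJ)/def2-SVP. Along the path, the transition state is early in both members. How far have C9-C4 and C5-B1 come at that point, taken as a pair? For these two bonds, the mean share of their change in bond order that the two forming and breaking bonds have made at the transition state of the isopropyl member, 39%, is larger than that at the transition state of the dimethoxymethyl member, 26%. How evenly do they change? Here the synchronicity at the transition state of the dimethoxymethyl member, 0.76, is smaller than that at the transition state of the isopropyl member, 0.86.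

C4 sits next to the varied group and receives the new bond. The two transition states carry a charge of -0.08 e on C4 at the transition state of the dimethoxymethyl member and a charge of -0.10 e on C4 at the transition state of the isopropyl member. At the other reacting atoms, the two members are about the same in the charge on C9, the charge on C5 and the charge on B1, all at the transition state.

The dimethoxymethyl member ends at `C=C[C@H](C)CN(B(F)F)C(OC)OC`, and the isopropyl member ends at `C=C[C@@H](C)CN(B(F)F)C(C)C`. Between the two ends of the path, the reaction energy in electronic energy between the reactant and the product, each at its lowest located minimum at ωB97M-V/def2-TZVP//B3LYP-D3(BJ)/def2-SVP in the gas phase for the isopropyl member, -22.6 kcal/mol, is higher than that for the dimethoxymethyl member, -28.0 kcal/mol.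

Does the barrier go along with how far the two bonds have come at the transition state?

In this pair the lower barrier in electronic energy above the reactant at its lowest located minimum at ωB97M-V/def2-TZVP//B3LYP-D3(BJ)/def2-SVP in the gas phase goes with the smaller mean share of their change in bond order that the two forming and breaking bonds have made at the transition state.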